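`[N-:1]=[N+:9]=[O:2].C1CC1[CH:7]=[CH2:5]>>C1CC1[C@@H:7]1[O:2][N:9]=[N:1][CH2:5]1`

`[N-:1]=[N+:9]=[O:2].COC[CH:7]=[CH2:5]>>COC[C@@H:7]1[O:2][N:9]=[N:1][CH2:5]1`

Read from left to right, both reactions drawn here are of one class: each is a 1,3-dipolar cycloaddition of nitrous oxide to an alkene.

Same in both the cyclopropyl member and the methoxymethyl member: nitrous oxide, drawn with N1 double-bonded to N9 and N9 double-bonded to O2, a formal minus on N1 and a formal plus on N9, meets an alkene whose terminal methylene C5 is double-bonded to C7, and C7 carries one hydrogen and one substituent. Two bonds form, O2-C7 and N1-C5. No bond breaks outright: O2-N9 drops to a single bond, and so does C7-C5. The one change is the group on C7, an atom of the alkene that gains a bond to O2. In the cyclopropyl member that group is a three-membered carbon ring, joined through one ring carbon; in the methoxymethyl member it is a methylene carrying a methoxy oxygen. Each product is a neutral five-membered ring, running C7, O2, N9, N1, C5, with N9 double-bonded to N1 and the group still on C7.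

The kind of energy and the level stay the same throughout: electronic energy, at B3LYP-D3(BJ)/def2-SVP; both members' barriers are counted from the separated molecules; two barriers that lie 1.0 kcal/mol or less apart count as too close to call; the geometries come from the gas phase for both media.

The cyclopropyl member's barrier stands at 22.4 kcal/mol and the methoxymethyl member's at 23.2 kcal/mol in the gas phase; at 0.8 kcal/mol apart the two are too close to call.

In a conductor-like polarizable continuum model of acetonitrile one finds a barrier of 22.1 kcal/mol for the cyclopropyl member and of 23.4 kcal/mol for the methoxymethyl member, a gap of 1.3 kcal/mol with the cyclopropyl member as the lower.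

The change from the gas phase to the conductor-like model of acetonitrile moves the cyclopropyl member's barrier by -0.3 kcal/mol and the methoxymethyl member's by +0.2 kcal/mol; taken as the methoxymethyl member's barrier less the cyclopropyl member's, the gap is +0.8 kcal/mol in the gas phase and +1.3 kcal/mol in the conductor-like model of acetonitrile, a move of 0.5 kcal/mol.

Taking the counted pairs of the class together, 107 pairs of 124 reactions, a barrier's move has a median size of 0.4 kcal/mol, a gap's move one of 0.5 kcal/mol, and eight of ten gaps move by no more than 1.0 kcal/mol; among the 56 pairs with a called gap in the gas phase the order is the same in the conductor-like model of acetonitrile for 54, the other way round for none and too close to call for 2; this pair is among those counted.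

Should a further pair of this class come up, what the gap is in the gas phase serves as the estimate in the conductor-like model of acetonitrile, and 1.0 kcal/mol is what eight of ten keep within; a single barrier moves no further here than a gap: 0.4 kcal/mol in the median against 0.5 kcal/mol; the 1.0 kcal/mol comes from the spread of the gaps' moves and holds nothing of the error of the continuum model.

With 0.5 kcal/mol, the move of this pair's gap lies within the 1.0 kcal/mol that eight of ten keep; too close to call in the gas phase, the pair's order is called in the conductor-like model of acetonitrile: the cyclopropyl member has the lower barrier.

How often such an estimate holds was counted on some computed cases of the class; for further cases it may hold less often.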